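Reading `N#Cc1cccc(C[CH2:2][C:7](=O)[CH:3]=[N+:1]=[N-:6])c1>>N#Cc1cccc(C[CH2:2][CH:3]=[C:7]=O)c1.[N:1]#[N:6]` from the left, the reacting carbons are C7, a ketone carbon, and C3 right next to it, the diazo carbon. C3 carries one hydrogen and the diazo group, with N1 bonded to C3 and N6 at the far end of the group. As drawn, N1 bears a formal positive charge and N6 a formal negative charge. C7 carries the ketone oxygen and, on its other side, C2, a methylene carbon. C2 is bonded to another methylene carbon, and that one to a benzene ring. The ring also carries a cyano group, with one ring carbon between the two substituents.

The step drawn here, read from left to right, is a Wolff rearrangement.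

The left side has C2 bonded to C7, and the right side has C2 bonded to C3. Two bonds break in this step. C2-C7 breaks, which takes the methylene carbon off the ketone carbon. C3-N1 breaks, which takes the diazo nitrogens off C3. One bond forms: C2-C3 is a new carbon-carbon bond. C7-C3 rises to a double bond, and N1-N6 rises to a triple bond. The two nitrogens leave as `N#N`, a neutral molecule with no formal charges. The organic product `N#Cc1cccc(C[CH2:2][CH:3]=[C:7]=O)c1` is a ketene: C3 now bears its hydrogen, C2 and a double bond to C7, and C7 bears C3 and its oxygen and has no other substituent. The ring, the cyano group and the benzylic methylene are drawn the same on both sides.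

B3LYP-D3(BJ)/def2-SVP, gas phase, for energies, geometries and harmonic frequencies alike; in this class one molecule passes through the saddle point, and both barriers count from the reactant at its lowest located minimum. Zero-point energy is what a molecule's vibrations keep at absolute zero; a barrier takes in its change from starting point to saddle point. The barrier goes from 44.2 kcal/mol in electronic energy to 40.7 kcal/mol with zero-point energy: by -3.5 kcal/mol. Over 104 counted reactions of the class: a median of -3.6 kcal/mol, -3.9 kcal/mol to -3.3 kcal/mol for four in five. Taking 3.6 kcal/mol off the electronic barrier of each of these reactions gave the one with zero-point energy to within 0.3 kcal/mol in at least four cases in five: the margin to keep. 44.2 kcal/mol less 3.6 kcal/mol leaves 40.6 kcal/mol; computed: 40.7 kcal/mol; the gap, 0.1 kcal/mol, lies inside the margin. This step's electronic barrier is better taken from ωB97M-V/def2-TZVP, which on the same geometries gives 35.1 kcal/mol.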